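What could the forecaster see? It had the structures, the bonds that change, the level, the medium and what was asked, and it had none of the calculation's numbers. You start from the same drawing: `CCC(=O)[CH:3]1[N:2]=[C:9]1C>>CCC(=O)[CH:3]=[N+:2]=[C-:9]C`. On the left stands a three-membered ring. C3 carries the acyl group of a ketone, N2 is double-bonded to C9, and C9 carries a methyl group. On the right the ring is open: C3-C9 breaks, C3-N2 rises to a double bond, and the chain carries a positive charge on N2 and a negative one on C9.

What should such a step cost? The forecaster reasoned that a genuine single bond must break and that the open product should be high in energy. It expected the step to be strongly endothermic. The forecaster argued that the acyl group on C3 should help the opening by delocalising negative charge through its carbonyl. The methyl group on C9 was thought to help only weakly. It expected the two groups to bring the barrier down somewhat, though not dramatically.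

And what should the transition state look like? The forecaster reasoned that a strongly endothermic cleavage should have a transition state resembling the product. It expected C3-C9 to be stretched well beyond a normal single bond, with the ring already largely open. It guessed that the transition state would lie late on the path.

Now to the calculation. What follows is electronic energy at ωB97M-V/def2-TZVP on geometries from B3LYP-D3(BJ)/def2-SVP in the gas phase wherever nothing else is named, with each barrier counted from the minimum at the reactant end of the path. The path has a single stage. What does the whole step cost? The computed step carries an 11.7 kcal/mol reaction energy in electronic energy between the minima at the two ends of the path at ωB97M-V/def2-TZVP//B3LYP-D3(BJ)/def2-SVP in the gas phase.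

How high is the climb? On the geometries optimised at B3LYP-D3(BJ)/def2-SVP, the saddle point's and those of the minima on both sides, the barrier in electronic energy above the minimum at the reactant end of the path in the gas phase comes to 47.2 kcal/mol at B3LYP-D3(BJ)/def2-SVP, 53.0 kcal/mol at M06-2X/def2-TZVP and 49.8 kcal/mol at ωB97M-V/def2-TZVP. As for the height of that climb, the blind forecast of 37.0 kcal/mol for the barrier in electronic energy above the minimum at the reactant end of the path at ωB97M-V/def2-TZVP//B3LYP-D3(BJ)/def2-SVP in the gas phase was 12.8 kcal/mol too low.

Now take the bond that breaks. The optimised ring has C3-C9 measuring 1.46 Å at the reactant end of the path, and then comes C3-C9 measuring 2.01 Å at the transition state. The forecast of 2.15 Å for C3-C9 was 0.14 Å too long, which counts as a hit.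

Next, look at the electrons: by bond order is meant the Wiberg bond order in the IAO basis, by charge the IAO charge, at B3LYP-D3(BJ)/def2-SVP. Start with the two ring carbons, which carry C3 with a charge of -0.11 e at the reactant end of the path and C9 with a charge of 0.19 e. Next to those stand C3 with a charge of -0.07 e at the transition state and C9 with a charge of 0.13 e. The two changing bonds show C3-C9 with a bond order of 0.40 and C3-N2 with a bond order of 1.35. C3-C9 has covered 81% of the way to its product bond order. Where does that place the saddle point on the path? The blind forecast that the transition state would be late holds: the transition state is late.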